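In `o1[cH:4][cH:5][cH:2][cH:3]1.O=C(C(F)(F)F)[CH:9]=[CH2:1]>>O=C(C(F)(F)F)[C@@H:9]1[C@H:3]2O[C@H:4]([CH:5]=[CH:2]2)[CH2:1]1` two bonds form, C4-C1 and C3-C9, and no bond breaks. C1-C9 drops to a single bond, as do C4-C5 and C2-C3, and C5-C2 rises to a double bond. The trifluoroacetyl group stands on C9, C1 is the methylene end of the partner, and the ring oxygen stays bonded to both C3 and C4. The step drawn here, read from left to right, is a Diels-Alder reaction.

The saddle point and the minima on both sides were optimised at B3LYP-D3(BJ)/def2-SVP, and each further level named here is a single point on those geometries. The saddle point is endo, with the carbonyl of the trifluoroacetyl group s-cis to the reacting C1-C9 double bond, and in it the reacting atoms form a ring of six atoms. How high does this saddle point stand at the level of its own geometry? What number takes its place at each further level, and what becomes of the reaction energy? Energies are given in electronic energy at B3LYP-D3(BJ)/def2-SVP in the gas phase and a barrier is counted from the separated molecules, unless something else is named.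

The shifts come first, each counted from the level of the geometry. For the opening comparison, in electronic energy in the gas phase, the change from B3LYP-D3(BJ)/def2-SVP to B3LYP/def2-SVP//B3LYP-D3(BJ)/def2-SVP raises the barrier, counted from the separated molecules, by 8.5 kcal/mol. A second density functional enters on the same basis set, and in electronic energy in the gas phase, the change from B3LYP-D3(BJ)/def2-SVP to PBE0-D3(BJ)/def2-SVP//B3LYP-D3(BJ)/def2-SVP lowers the barrier, counted from the separated molecules, by 2.7 kcal/mol. Under that name, on the other basis set, in electronic energy in the gas phase, the change from B3LYP-D3(BJ)/def2-SVP to PBE0-D3(BJ)/def2-TZVP//B3LYP-D3(BJ)/def2-SVP moves the barrier, counted from the separated molecules, by 0.3 kcal/mol: the two values count as about the same. For a third name, on a basis set of its own, in electronic energy in the gas phase, the change from B3LYP-D3(BJ)/def2-SVP to M06-2X/6-311+G(d,p)//B3LYP-D3(BJ)/def2-SVP raises the barrier, counted from the separated molecules, by 2.9 kcal/mol. The series of shifts closes with a fourth name: in electronic energy in the gas phase, the change from B3LYP-D3(BJ)/def2-SVP to ωB97M-V/def2-TZVP//B3LYP-D3(BJ)/def2-SVP raises the barrier, counted from the separated molecules, by 5.7 kcal/mol.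

Now the barriers themselves, in the same order. The value from which those shifts are counted is a barrier of 6.9 kcal/mol above the separated molecules, in electronic energy at B3LYP-D3(BJ)/def2-SVP in the gas phase. The opening comparison rests on a barrier of 15.4 kcal/mol above the separated molecules, in electronic energy at B3LYP/def2-SVP//B3LYP-D3(BJ)/def2-SVP in the gas phase. The second name, on the same basis set, carries a barrier of 4.2 kcal/mol above the separated molecules, in electronic energy at PBE0-D3(BJ)/def2-SVP//B3LYP-D3(BJ)/def2-SVP in the gas phase. On the other basis set the calculation reports a barrier of 6.6 kcal/mol above the separated molecules, in electronic energy at PBE0-D3(BJ)/def2-TZVP//B3LYP-D3(BJ)/def2-SVP in the gas phase. The third name comes with a barrier of 9.8 kcal/mol above the separated molecules, in electronic energy at M06-2X/6-311+G(d,p)//B3LYP-D3(BJ)/def2-SVP in the gas phase. The series ends on a barrier of 12.6 kcal/mol above the separated molecules, in electronic energy at ωB97M-V/def2-TZVP//B3LYP-D3(BJ)/def2-SVP in the gas phase.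

What separates the two sides of the drawn reaction, once both have relaxed? The geometry's own level assigns a reaction energy of -10.5 kcal/mol between the separate, relaxed molecules of the two sides, in electronic energy at B3LYP-D3(BJ)/def2-SVP in the gas phase. Taken in the order used for the barriers, the calculation continues with a reaction energy of -2.4 kcal/mol between the separate, relaxed molecules of the two sides, in electronic energy at B3LYP/def2-SVP//B3LYP-D3(BJ)/def2-SVP in the gas phase. Then comes a reaction energy of -19.5 kcal/mol between the separate, relaxed molecules of the two sides, in electronic energy at PBE0-D3(BJ)/def2-SVP//B3LYP-D3(BJ)/def2-SVP in the gas phase. The other basis set brings a reaction energy of -15.7 kcal/mol between the separate, relaxed molecules of the two sides, in electronic energy at PBE0-D3(BJ)/def2-TZVP//B3LYP-D3(BJ)/def2-SVP in the gas phase. The third name carries a reaction energy of -13.7 kcal/mol between the separate, relaxed molecules of the two sides, in electronic energy at M06-2X/6-311+G(d,p)//B3LYP-D3(BJ)/def2-SVP in the gas phase. The fourth closes the series with a reaction energy of -14.1 kcal/mol between the separate, relaxed molecules of the two sides, in electronic energy at ωB97M-V/def2-TZVP//B3LYP-D3(BJ)/def2-SVP in the gas phase.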